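The reactant end of the path holds two separate molecules, and the reaction as drawn joins them into one: `C=C[N:7]=[N+:4]=[N-:5].C1COC(C[C:3]#[CH:9])O1>>C=C[n:7]1[n:4][n:5][cH:9][c:3]1CC1OCCO1`. The step drawn here, read from left to right, is a 1,3-dipolar cycloaddition of an azide to an alkyne.

Read the azide along its chain. N7 carries the vinyl group and is bonded to N4, which bears a formal positive charge; N4 is bonded in turn to N5, the terminal atom, which bears a formal negative charge. Now the alkyne. C9 is the terminal carbon of the triple bond and carries the hydrogen; C3 is its inner carbon, linked through a methylene group to a ring of five atoms with two oxygens in it. That ring takes no part in the drawn change.

Two bonds form: N7-C3 and N5-C9. Each joins an end of the azide chain to an end of the triple bond, so a new ring of five atoms closes, made of N7, N4, N5, C9 and C3. Three nitrogens in a row and two carbons side by side: those are its atoms. N7-N4, N4-N5 and C3-C9 lie inside the new ring as well. In the product N7 still carries the vinyl group, C3 carries the methylene link, and C9 keeps its hydrogen. The drawing of the product shows no formal charge on N4 or N5.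

Two conventions apply from here on. Energies are given in electronic energy at B3LYP-D3(BJ)/def2-SVP in the gas phase and a barrier is counted from the complex of the two partners, unless something else is named, and the charges are IAO charges and the bond orders are of Wiberg's kind, in the IAO basis.

How do N7 and C3, and N5 and C9, stand at a point near the start? Once 2% of the stretch of the path in which the bonds change lies behind, the electronic energy at B3LYP-D3(BJ)/def2-SVP in the gas phase has come to 12.4 kcal/mol above the complex of the two partners; N7-C3 measures 2.51 Å (bond order 0.07), N5-C9 measures 2.49 Å (0.08).

Where does the transition state lie? The transition state lies at 29% of the stretch of the path in which the bonds change. The atoms to look at there are again N7, C3, N5 and C9: once 29% of the stretch of the path in which the bonds change lies behind, the electronic energy at B3LYP-D3(BJ)/def2-SVP in the gas phase has come to 18.6 kcal/mol above the complex of the two partners; N7-C3 measures 2.27 Å (bond order 0.24), N5-C9 measures 2.12 Å (0.33).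

How high is this barrier? The calculation gives a barrier of 18.6 kcal/mol in electronic energy above the complex of the two partners at B3LYP-D3(BJ)/def2-SVP in the gas phase. Beside it stands a barrier of 24.0 kcal/mol in electronic energy above the complex of the two partners at ωB97M-V/def2-TZVP//B3LYP-D3(BJ)/def2-SVP in the gas phase.

How far have the two forming bonds come at this transition state? At the transition state the two forming bonds stand, on average, at 22% of their change in bond order; under 40% counts as early and over 60% as late, so it is early; the per cent of the stretch measures something else, the place on the way. Along the path the bonds change in one stage.

What remains? The path goes on beyond the point at 29% of the stretch of the path in which the bonds change: the energy there is still 86.5 kcal/mol above the minimum at the product end of the path. The step has a -67.9 kcal/mol reaction energy in electronic energy between the minima at the two ends of the path at B3LYP-D3(BJ)/def2-SVP in the gas phase.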